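`C[C:4]#[N+:3][S-:5].C[C:9](C)=[CH:1]OC(F)(F)F`

On the left, C4 bears a methyl group and is bonded to N3, which is bonded to S5; on the alkene, C9 bears two methyl groups and C1 bears one hydrogen and the trifluoromethoxy group: `C[C:4]#[N+:3][S-:5].C[C:9](C)=[CH:1]OC(F)(F)F>>C[C:4]1=[N:3][S:5][C:9](C)(C)[C@@H:1]1OC(F)(F)F`. N3 carries a formal plus charge and S5 a formal minus charge. C4-C1 and S5-C9 form in this step. C1-C9 drops to a single bond, and C4-N3 goes from triple as drawn to double as drawn. The product `CC1=NSC(C)(C)[C@@H]1OC(F)(F)F` has a five-membered ring holding one nitrogen and one sulfur.

The step drawn here, read from left to right, is a 1,3-dipolar cycloaddition of a nitrile sulfide to an alkene.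

From the structures alone, how high should the barrier be? The forecaster reasoned that the trifluoromethyl group would pull back on the oxygen lone pair. The forecaster concluded that the alkene would be activated only a little. The two methyl groups on C9 should add cost at the forming sulfur bond. The barrier should then lie above that of the simplest nitrile sulfide with ethylene. For the overall energy, the forecaster reasoned that two sigma bonds replacing two pi bonds should make the step strongly downhill. Loss of the conjugation between oxygen and alkene should temper that gain, and so should the weak new carbon-sulfur bond.

Now the energies. What follows is electronic energy at ωB97M-V/def2-TZVP on geometries from B3LYP-D3(BJ)/def2-SVP in the gas phase wherever nothing else is named, with each barrier counted from the separated molecules.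

The calculation gives a barrier of 12.7 kcal/mol in electronic energy above the separated molecules at ωB97M-V/def2-TZVP//B3LYP-D3(BJ)/def2-SVP in the gas phase. The blind forecast of 13.0 kcal/mol for the barrier in electronic energy above the separated molecules at ωB97M-V/def2-TZVP//B3LYP-D3(BJ)/def2-SVP in the gas phase was 0.3 kcal/mol too high, which counts as a hit.

The same saddle point carries a barrier of 20.0 kcal/mol in electronic energy above the complex of the two partners at ωB97M-V/def2-TZVP//B3LYP-D3(BJ)/def2-SVP in the gas phase. Counted from the complex of the two partners the barrier in electronic energy at B3LYP-D3(BJ)/def2-SVP in the gas phase is 9.7 kcal/mol higher than counted from the separated molecules. Keep basis-set superposition in mind: with a double-zeta basis, partners that sit close use each other's basis functions, so the complex and the saddle point both come out a few kcal/mol too low relative to the separated molecules.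

Next, keep the structures and vary the level. Keeping the structures of the saddle point and of the minima on both sides as B3LYP-D3(BJ)/def2-SVP gave them, the barrier in electronic energy above the separated molecules in the gas phase is 7.7 kcal/mol at B3LYP-D3(BJ)/def2-SVP, 17.9 kcal/mol at B3LYP/6-31G(d), 7.5 kcal/mol at PBE0-D3(BJ)/def2-SVP, 11.9 kcal/mol at ωB97X-D/def2-SVP and 12.7 kcal/mol at ωB97M-V/def2-TZVP. Against the geometry's own level, in electronic energy in the gas phase, the change from B3LYP-D3(BJ)/def2-SVP to B3LYP/6-31G(d)//B3LYP-D3(BJ)/def2-SVP raises the barrier, counted from the separated molecules, by 10.2 kcal/mol. Second, in electronic energy in the gas phase, the change from B3LYP-D3(BJ)/def2-SVP to ωB97X-D/def2-SVP//B3LYP-D3(BJ)/def2-SVP raises the barrier, counted from the separated molecules, by 4.2 kcal/mol. Third, in electronic energy in the gas phase, the change from B3LYP-D3(BJ)/def2-SVP to PBE0-D3(BJ)/def2-SVP//B3LYP-D3(BJ)/def2-SVP moves the barrier, counted from the separated molecules, by 0.2 kcal/mol, which counts as about the same.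

Four continuum settings come last. In the first, going from the gas phase to a conductor-like polarizable continuum model of acetonitrile at B3LYP-D3(BJ)/def2-SVP, in electronic energy, raises the barrier, counted from the separated molecules, by 3.6 kcal/mol. In the second, going from the gas phase to the SMD (solvation model based on density) continuum model of acetonitrile at B3LYP-D3(BJ)/def2-SVP, in electronic energy, raises the barrier, counted from the separated molecules, by 4.0 kcal/mol. In the third, going from the gas phase to a conductor-like polarizable continuum model of toluene at B3LYP-D3(BJ)/def2-SVP, in electronic energy, raises the barrier, counted from the separated molecules, by 1.9 kcal/mol. In the fourth, going from the gas phase to the SMD (solvation model based on density) continuum model of toluene at B3LYP-D3(BJ)/def2-SVP, in electronic energy, raises the barrier, counted from the separated molecules, by 3.0 kcal/mol.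

Where does the step lead? The path closes with a reaction energy in electronic energy between the minima at the two ends of the path at ωB97M-V/def2-TZVP//B3LYP-D3(BJ)/def2-SVP in the gas phase that comes to -40.2 kcal/mol. The geometry's own level has a reaction energy in electronic energy between the minima at the two ends of the path at B3LYP-D3(BJ)/def2-SVP in the gas phase that comes to -31.1 kcal/mol. The calculation finds a reaction energy in electronic energy between the separate, relaxed molecules of the two sides at ωB97M-V/def2-TZVP//B3LYP-D3(BJ)/def2-SVP in the gas phase that comes to -48.1 kcal/mol. The blind forecast of -42.0 kcal/mol for the reaction energy in electronic energy between the separate, relaxed molecules of the two sides at ωB97M-V/def2-TZVP//B3LYP-D3(BJ)/def2-SVP in the gas phase was 6.1 kcal/mol too high.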